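How high is the barrier for this step? We turn to the drawing and read it from the metal outward.

`[RhH:5]<-1(<-[C-:1]#[O+])(<-[P](C)(C)C)(<-[CH2:2]=[CH:4]1Cc1[n+](c2cc(c(cc2[n+](c1C(OC)=O)[O-])C)C)[O-])<-[C-]#[O+]>>[Rh:5](<-[C-]#[O+])(<-[C-:1]#[O+])(<-[P](C)(C)C)[C@H:4](Cc1c([n+](c2cc(c(C)cc2[n+]1[O-])C)[O-])C(OC)=O)[CH3:2]`

A neural network potential named OrbMol v2 produced both energies and geometries. Arrows mark atoms through which ligands lend electrons to the metal, and arrows from neighbouring carbons stand for one side-on hold. In the starting complex Rh5 holds trimethylphosphine and two carbon monoxide ligands. Rh5 also carries H5 and the alkene, held side-on through C2 and C4. A methylene link runs from C4 to a quinoxaline dioxide, whose benzene ring bears methyl groups and whose other ring bears a methyl ester beside the link. The alkene starts turned across the bond from Rh5 to H5 and must line up on the way. By the drawing, C2-H5 forms, and Rh5-H5 and Rh5-C2 break. In kind, the step is an insertion of an alkene into a rhodium-hydrogen bond that gives the branched alkyl. In the end form, Rh5 sits on C4 and C2 is a methyl group.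

The forecaster worked from the drawing, the type of step and a note on the start, and had no number. The forecaster reasoned that the alkene had to turn about its bond to the metal before H5 could reach C2, and that this turn gave up some back-donation already contested by the carbon monoxide ligands, a cost that formed part of the barrier. The electron-poor alkene, held fairly well, seemed to deepen the start a little, while the strongly donating phosphine seemed to make the hydride mobile. Hydrogen migration at such a metal looked easy to the forecaster, through a tight saddle with H5 bridging the metal and C2, though placing the metal on the substituted carbon C4 added crowding and pushed the barrier up a little over the linear route. The forecaster pictured the product as an electron-poorer, roughly square planar alkyl, perhaps helped by a weak contact from a carbon-hydrogen bond or the side chain. The forecaster then weighed the new sigma bonds against the lost metal-hydrogen bond and alkene hold, and judged that the reduced electron count and the congested branched alkyl left only a mild downhill step. At the saddle, the forecaster pictured the metal-hydrogen bond stretched only a little and the forming bond from C2 to H5 still long.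

Now we put the calculation on the board. OrbMol v2 imitates ωB97M-V/def2-TZVPD, and a small network trained at that level on similar steps corrected the electronic energies. Zero-point energy is left out of the electronic energies, and a hydrogen moves in this step. The scale is gas-phase electronic energy, from the starting form. The climb from the start comes to a barrier of 17.1 kcal/mol. A single initial conformer lies behind the barrier. The forecast of 12.0 kcal/mol for the barrier ended up 5.1 kcal/mol too low. Forms with the ligands rearranged were not computed. The step ends 7.8 kcal/mol below its start, and the product form faces a return barrier of 24.9 kcal/mol. The guess of -3.0 kcal/mol for end minus start proved 4.8 kcal/mol too high.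

We follow the moving hydrogen next. Rh5-H5 is 1.56 Å in the reactant form and 1.63 Å at the saddle point. The guess of 1.64 Å for Rh5-H5 at the transition state was 0.01 Å too long. C2-H5 moves from 1.55 Å in the transition state to 1.09 Å in the product form. For C2-H5 at the transition state the guess was 1.70 Å, 0.15 Å too long. Rh5-C2 comes to 2.23 Å at the transition state, and Rh5-C4 is 2.13 Å at the saddle. The angle Rh5-H5-C2 measures 89° at the saddle point, and at the saddle point the angle C4-Rh5-H5 comes to 76°. Then we check the alkene carbons and the carbon monoxide on C1. C4-C2 runs from 1.40 Å through 1.43 Å at the transition state to 1.53 Å. Rh5-C1 passes from 1.93 Å through 1.90 Å in the transition structure to 1.89 Å. This is a single step of the cycle, from a complex taken as formed.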